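`CC(=O)/[CH:1]=[CH:3]/[CH2:5][O:2][C:6](C)=[CH2:8]`

Let us draw both molecules side by side on the board. Each has a methylene end, C8, doubly bonded to C6, and C6 carries a methyl group and O2. From O2 a single bond runs to the methylene carbon C5, and C5 is joined to C3, which is doubly bonded to C1. The acetyl step is `CC(=O)/[CH:1]=[CH:3]/[CH2:5][O:2][C:6](C)=[CH2:8]>>CC(=O)[C@H:1]([CH2:8][C:6](C)=[O:2])[CH:3]=[CH2:5]` and the acetoxy step is `CC(=O)O/[CH:1]=[CH:3]/[CH2:5][O:2][C:6](C)=[CH2:8]>>CC(=O)O[C@H:1]([CH2:8][C:6](C)=[O:2])[CH:3]=[CH2:5]`. The one difference is the group on C1: the acetyl member has a carbonyl carbon bonded directly to C1, and the acetoxy member has an oxygen there. C1 is itself a reacting atom: C8-C1 forms at it, O2-C5 breaks at the far end of the chain, and the reacting atoms form a ring of six atoms in a boat shape in both members.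

From the structures alone, the forecaster reasoned, mistakenly, that an acetyl group would make C1 an acceptor for the attacking C8; in an enone the electrophilic alkene carbon is the far one, here C3. On that mistaken premise, it reasoned that the carbonyl would pull density away from C1 and lower the accepting orbital, though the π density is probably drawn mainly from C3. To the forecaster the acetoxy oxygen would push density onto C1 and repel the incoming C8, which is probably mistaken too, as that oxygen gives its π density to C3 rather than C1. The forecaster judged that the electrophilicity of C1 would govern this step. The forecaster concluded that the acetyl member would have the lower barrier, and it guessed a definite size for that gap.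

Unless something else is named, an energy here is an electronic energy at ωB97M-V/def2-TZVP on geometries from B3LYP-D3(BJ)/def2-SVP in the gas phase, and a barrier is counted from the reactant at its lowest located minimum. The blind forecast that the acetyl member would have the lower barrier does not hold: the barrier in electronic energy above the reactant at its lowest located minimum at ωB97M-V/def2-TZVP//B3LYP-D3(BJ)/def2-SVP in the gas phase for the acetyl member, 36.2 kcal/mol, is higher than that for the acetoxy member, 34.3 kcal/mol. On the size of the gap, the blind forecast of 3.0 kcal/mol for the gap by which the acetyl member would lie below the other, both barriers taken in electronic energy above the reactant at its lowest located minimum at ωB97M-V/def2-TZVP//B3LYP-D3(BJ)/def2-SVP in the gas phase, came out 4.9 kcal/mol too large. In the calculation, the barrier in electronic energy above the reactant at its lowest located minimum at ωB97M-V/def2-TZVP//B3LYP-D3(BJ)/def2-SVP in the gas phase of the acetoxy member lies 1.9 kcal/mol below that of the acetyl member.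

Now we look at each member's transition state, one bond at a time. Charges are IAO charges and bond orders are Wiberg bond orders in the IAO basis, at B3LYP-D3(BJ)/def2-SVP. Take the acetyl member: O2-C5 is further along than C8-C1 at the transition state of the acetyl member. Now the acetoxy member: at the transition state of the acetoxy member, C8-C1 is less advanced than O2-C5. Setting the two side by side, the two members are about the same in the share of its change in bond order that C8-C1 has made, the share of its change in bond order that O2-C5 has made and the charge on C5, all at the transition state. Along the path, the transition state is central in both members.

The atoms of the new bond remain to be read. At C1, the atom that carries the group, the charge on C1 at the transition state of the acetyl member, -0.14 e, is more negative than that at the transition state of the acetoxy member, 0.10 e. At the other end of the new bond, the charge on C8 at the transition state of the acetyl member, -0.32 e, is more positive than that at the transition state of the acetoxy member, -0.35 e. O2 comes next: the acetyl member shows -0.42 e on O2 at the transition state of the acetyl member, and the acetoxy member shows -0.44 e on O2 at the transition state of the acetoxy member.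

On the product side, C6-O2 rises to a double bond and C5-C3 rises to a double bond, while C8-C6 and C3-C1 drop to single bonds. Where the step ends, the reaction energy in electronic energy between the separate, relaxed molecules of the two sides at ωB97M-V/def2-TZVP//B3LYP-D3(BJ)/def2-SVP in the gas phase for the acetyl member, -20.2 kcal/mol, and that for the acetoxy member, -20.3 kcal/mol, are about the same. One more look at the barriers, now on the geometries' own footing: the barrier in electronic energy above the reactant at its lowest located minimum at B3LYP-D3(BJ)/def2-SVP in the gas phase for the acetyl member, 29.2 kcal/mol, and that for the acetoxy member, 28.7 kcal/mol, are about the same.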